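Question: for the step `CC(=O)c1ccc(/[N:6]=[CH:3]/[O:8][C:2](C)=O)cc1>>CC(=O)c1ccc([N:6]([C:2](C)=O)[CH:3]=[O:8])cc1`, which bonds are made and broken, and how high is the barrier?

N6-C2 forms and O8-C2 breaks. These are the one bond made and the one bond lost as drawn. Two neighbouring bonds change their order in the same step: C3-O8 rises to a double bond and C3-N6 drops to a single bond.

Now the structures themselves. In the reactant, C3 carries one hydrogen and stands between O8 and N6, with a single bond to O8 and a double bond to N6. O8 also bears an acetyl group, attached through its carbonyl carbon C2. N6 bears a six-membered benzene ring, and the ring position opposite N6 holds a further acetyl group. That ring acetyl group carries no label, and none of its bonds is among those that change.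

In the product, N6 has three single bonds: one to the ring, one to C2 of the acetyl group and one to C3. C3 still carries its hydrogen and now forms a formyl group with O8. Neither structure carries a formal charge, and both contain the same atoms, so this is a rearrangement of a single molecule. The acetyl group stands on O8 in the reactant and on N6 in the product, and it travels as a unit across the chain of O8, C3 and N6. The double bond moves in the opposite sense, from the nitrogen side of C3 to the oxygen side. The drawings give these changes, and the height of the barrier is a question for the calculation.

No structure was relaxed in a solvent: each number there rests on single points at the gas-phase geometries and is set against the gas phase; energies are electronic, at B3LYP-D3(BJ)/def2-SVP, the barrier counted from the minimum at the reactant end of the path; 0.5 kcal/mol or less counts as about the same.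

The calculation finds a barrier of 18.4 kcal/mol in the gas phase.

The saddle point in question is the one that carries C2 from O8 to N6.

In the conductor-like model acetonitrile lowers the barrier by 0.6 kcal/mol and toluene lowers it by 0.3 kcal/mol: the second counts as about the same as in the gas phase.

In SMD acetonitrile lowers the barrier by 1.1 kcal/mol and toluene lowers it by 1.0 kcal/mol.

Between the conductor-like model and SMD the barrier differs most for toluene: by 0.7 kcal/mol, SMD's being the lower.

Charges are IAO charges.

The labelled atoms are C2, the carbonyl carbon of the travelling acetyl group, C3, the carbon that bears the hydrogen, and N6 and O8, and at them N6-C2 forms, O8-C2 breaks, C3-O8 rises to a double bond and C3-N6 drops to a single bond.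

The labelled atoms bear 0.11 e more charge, whatever its sign, at the transition state than at the reactant end of the path.

In every 100 steps computed alike whose labelled atoms bear over 0.10 e more charge, signs aside, at the transition state, acetonitrile in the conductor-like model lowers the barrier in 62, raises it in 17 and leaves it about the same in 21: this step belongs to the 62 with the lower barrier; in SMD acetonitrile lowers this step's barrier.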